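What met the forecaster's eye at first sight? The page holds one step: `FC(F)(F)C(F)(F)[CH:8]=[CH2:2].N#Cc1cccc([C:5](=[O:6])[O:1][OH:4])c1>>FC(F)(F)C(F)(F)[C@H:8]1[CH2:2][O:4]1.N#Cc1cccc([C:5]([OH:6])=[O:1])c1`. The forecaster thought that O4 would pass to C2 and C8 at once, with O4-O1 breaking and H4 sliding over to O6.

As drawn, from left to right, this step is an epoxidation of an alkene by a peracid (the Prilezhaev reaction).

Partner A is `[CH2:2]=[CH:8]C(F)(F)C(F)(F)F`, which bears C2 and C8, and partner B is `N#Cc1cccc([C:5](=[O:6])[O:1][OH:4])c1`, which bears O1, O4, C5, O6 and H4. Three bonds form, C2-O4, C8-O4 and H4-O6, and two break, O4-H4 and O4-O1. The drawn product keeps C2, C8 and O4 in a three-membered ring. The pentafluoroethyl chain stands on C8, and the cyano group stands on the benzene ring of partner B.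

How high should the barrier be? The forecaster reasoned that the alkene would attack the electrophilic oxygen as a nucleophile. It argued that the electronic character of the two partners would set the barrier. The perfluoroalkyl chain on C8 was expected to pull electron density out of the double bond and to make the alkene a poor nucleophile. The cyano group was expected to make the peroxide oxygen more electrophilic and the departing acid a better leaving group. The forecaster judged that this gain would offset the deactivation only in part. It concluded that the barrier would stand clearly above that of a simple alkyl-substituted alkene.

What should the transition state look like? The forecaster reasoned that O4-O1 would be the bond doing the main work of breaking. It thought that a deactivated alkene should move the transition state somewhat further along than an electron-rich alkene would. It expected the hydrogen transfer to trail the oxygen transfer, with H4 still clearly bound to O4. It pictured O4-H4 as only slightly stretched and O4-O1 as strongly stretched. The forecaster judged the transition state central once breaking and forming were weighed together.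

Now the calculation. Energies are given in electronic energy at ωB97M-V/def2-TZVP//B3LYP-D3(BJ)/def2-SVP in the gas phase and a barrier is counted from the separated molecules, unless something else is named. The saddle point has a single imaginary frequency of 477i cm-1, and the path runs in one stage. Between the two sides of the drawing stands a -49.1 kcal/mol reaction energy at ωB97M-V/def2-TZVP//B3LYP-D3(BJ)/def2-SVP in the gas phase, in electronic energy, between the separate, relaxed molecules of the two sides. A first figure for the climb is a 15.7 kcal/mol barrier at B3LYP-D3(BJ)/def2-SVP in the gas phase, in electronic energy, above the separated molecules. The figure that the comparison rests on is a 27.8 kcal/mol barrier at ωB97M-V/def2-TZVP//B3LYP-D3(BJ)/def2-SVP in the gas phase, in electronic energy, above the separated molecules. The blind forecast of 21.0 kcal/mol for the barrier in electronic energy above the separated molecules at ωB97M-V/def2-TZVP//B3LYP-D3(BJ)/def2-SVP in the gas phase turned out 6.8 kcal/mol too low.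

What does the climb cost each partner? The electronic distortion energy of partner A at B3LYP-D3(BJ)/def2-SVP in the gas phase, 2.4 kcal/mol, is smaller than that of partner B, 29.9 kcal/mol. Once the two meet, the calculation reports an electronic interaction energy of -16.5 kcal/mol between the two distorted partners at the transition state at B3LYP-D3(BJ)/def2-SVP in the gas phase.

Where do the frontier orbitals lie? Partner A has the HOMO of partner A at -8.4 eV at B3LYP-D3(BJ)/def2-SVP and the LUMO of partner A at -1.0 eV at B3LYP-D3(BJ)/def2-SVP. Partner B has the HOMO of partner B at -7.9 eV at B3LYP-D3(BJ)/def2-SVP and the LUMO of partner B at -2.5 eV at B3LYP-D3(BJ)/def2-SVP. The gap from the HOMO of partner A to the LUMO of partner B at B3LYP-D3(BJ)/def2-SVP, 5.9 eV, is smaller than the gap from the HOMO of partner B to the LUMO of partner A at B3LYP-D3(BJ)/def2-SVP, 6.9 eV.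

What of the peroxide link? The path starts from O4-O1 measuring 1.42 Å at the reactant end of the path and arrives at O4-O1 measuring 1.85 Å at the transition state. The forecast of 1.85 Å for O4-O1 turned out exactly right, which counts as a hit.

For the hydrogen on O4, the calculation has O4-H4 measuring 0.99 Å at the reactant end of the path and then O4-H4 measuring 1.04 Å at the transition state. The forecast of 1.01 Å for O4-H4 turned out 0.03 Å too short, which counts as a hit.

What of the three bonds being made? The optimised structure has C2-O4 measuring 2.03 Å, C8-O4 measuring 1.99 Å and H4-O6 measuring 1.53 Å. They go on to C2-O4 measuring 1.43 Å at the product end of the path, C8-O4 measuring 1.42 Å and H4-O6 measuring 0.98 Å.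

Which way has charge moved by the saddle point? The bond orders are of Wiberg's kind, in the IAO basis and the charges are IAO charges, at B3LYP-D3(BJ)/def2-SVP. Partner A has given up 0.30 e of charge at the transition state, and partner B has taken up 0.30 e of charge at the transition state.

How far has each bond come? O4-O1 has made 49% of its change in bond order at the transition state, and O4-H4 has made 17% of its change in bond order. On the receiving side of the oxygen, C2-O4 has made 38% of its change in bond order, and C8-O4 has made 37% of its change in bond order. At the far end of the hydrogen's move, H4-O6 has made 18% of its change in bond order. Over all five bonds, the several forming and breaking bonds have made 32% of their change in bond order on average. The blind forecast that the transition state would be central does not hold: the transition state is early.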